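In `CCC[C:6](=[CH2:3])[CH2:8][Se@:1](C)=[O:4]>>CCC[C:6]([CH2:3][O:4][Se:1]C)=[CH2:8]`, the selenium atom Se1 of the reactant carries a methyl group, the oxygen O4 and the methylene carbon C8, and C8 is joined to C6, an alkene carbon that also bears a propyl chain and whose double bond ends in the methylene carbon C3. The step drawn here, read from left to right, is a [2,3]-sigmatropic rearrangement of an allylic sulfoxide or selenoxide (the Mislow-Evans type). The bond C8-Se1 breaks, and the new bond C3-O4 forms between the oxygen and the outer end of the alkene. Se1-O4 drops to a single bond, C3-C6 drops to a single bond, and C6-C8 rises to a double bond. In the product, O4 links Se1 to C3, and C8 is the methylene end of the alkene. At the saddle point the reacting atoms Se1, O4, C3, C6 and C8 form a ring of five atoms. Every barrier here is an electronic energy at B3LYP-D3(BJ)/def2-SVP; nothing was optimised in a solvent model: the gas-phase geometries are kept, and the energy in such a model is computed on them as they are; barriers are heights above the reactant at its lowest located minimum. For this step the calculation gives a barrier of 10.5 kcal/mol in the gas phase and of 13.4 kcal/mol in a conductor-like polarizable continuum model of acetonitrile: the change of medium shifts the barrier by +2.9 kcal/mol. In the class as counted, 157 steps, a median shift of +2.8 kcal/mol is found, and a span of +1.9 kcal/mol to +3.4 kcal/mol for eight of ten; this step, itself counted, lies within that span. If a further step of this class is in question, the class's rule gives that step's barrier in the conductor-like model of acetonitrile as the one in the gas phase plus 2.8 kcal/mol, plus or minus 0.9 kcal/mol (so far does the span reach from its median); the margin is on the shift alone, not on how true the continuum model is. Carried out on this step, the rule gives 10.5 kcal/mol plus 2.8 kcal/mol, that is 13.3 kcal/mol; the calculation in the conductor-like model of acetonitrile gives 13.4 kcal/mol; the gap, 0.1 kcal/mol, lies inside the margin; had nothing been added, 2.9 kcal/mol would lie between the two. With the geometries unchanged, a better level, ωB97M-V/def2-TZVP, gives this step a gas-phase barrier of 18.7 kcal/mol.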